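`C/[N+:4]([CH2-:2])=[CH:7]\c1ccccc1.Cl[C:9]#[CH:3]>>C[N:4]1[CH2:2][CH:3]=[C:9](Cl)[C@@H:7]1c1ccccc1`

`C/[N+:4]([CH2-:2])=[CH:7]\[C:6](C)=O.Cl[C:9]#[CH:3]>>C[N:4]1[CH2:2][CH:3]=[C:9](Cl)[C@@H:7]1[C:6](C)=O`

One class holds both reactions shown: taken from left to right as drawn, either one is a 1,3-dipolar cycloaddition of an azomethine ylide to an alkyne.

One group separates the two reactions: the phenyl member has a phenyl ring on C7, and the acetyl member has an acetyl group there, bonded through its carbonyl carbon C6. On the left-hand side of each stand an azomethine ylide and chloroacetylene. In the ylide, N4 carries a positive charge, a methyl group and a double bond to C7, and its other neighbour, the methylene carbon C2, carries a negative charge. In the alkyne, C9 bears the chlorine and C3 the hydrogen, joined by a triple bond. On the right-hand side of each stands one uncharged molecule with a five-membered ring of N4, C2, C3, C9 and C7. Two bonds stand there that the left-hand side lacks: C7-C9 and C2-C3. As drawn in both members, C7-N4 drops to a single bond and C9-C3 drops to a double bond, and no pair of bonded atoms comes apart. The varied group sits directly on C7, an atom whose bonds change, on both sides: beside N4 in the ylide, between N4 and C9 in the ring.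

The structures of reactants and products were optimised once, in the gas phase, and both media use them; a difference of 1.0 kcal/mol or less is too close to call; above that, the lower reaction energy is the more negative or less positive one; either member's reaction energy is a difference between the separate, relaxed molecules of the two sides: right-hand side less left-hand side; the four reaction energies are electronic energies, computed at B3LYP-D3(BJ)/def2-SVP.

For the reaction energy in the gas phase the calculation returns -91.9 kcal/mol for the phenyl member and -76.5 kcal/mol for the acetyl member; the difference comes to 15.4 kcal/mol, and the lower value belongs to the phenyl member.

The reaction energies in a conductor-like polarizable continuum model of acetonitrile are -88.8 kcal/mol (the phenyl member) and -72.5 kcal/mol (the acetyl member); the difference comes to 16.3 kcal/mol, and the lower value belongs to the phenyl member.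

Run the acetyl member's reaction forwards and the phenyl member's backwards, on paper: the energy of that exchange is the acetyl member's reaction energy less the phenyl member's.

Putting the conductor-like model of acetonitrile in place of the gas phase shifts the phenyl member's reaction energy by +3.1 kcal/mol and the acetyl member's by +4.0 kcal/mol: the difference goes from +15.4 kcal/mol to +16.3 kcal/mol, a change of 0.9 kcal/mol.

For this class the count runs over 545 pairs, which draw on 374 reactions: one reaction energy shifts by 4.2 kcal/mol and a pair's difference by 0.8 kcal/mol (median sizes); in eight pairs out of ten the difference changes by 1.5 kcal/mol at most; a lower member can be named in the gas phase in 468 pairs: in the conductor-like model of acetonitrile the same member is lower in 444, the other in none, and the call is too close in 24; this pair is part of that count.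

In the case of one more pair from this class, take the difference in the conductor-like model of acetonitrile to be its value in the gas phase: within 1.5 kcal/mol of that value eight times out of ten; the lower member stays the lower in 444 of 468 pairs that can be ranked; for a single reaction energy the median shift is 4.2 kcal/mol, two times the difference's 0.8 kcal/mol or more; what is measured is the change of medium, not the error of the continuum model.

In this pair the difference changes by 0.9 kcal/mol, within the rule's 1.5 kcal/mol; in the gas phase as in the conductor-like model of acetonitrile, the lower reaction energy belongs to the phenyl member.

How often such an estimate holds was counted on some computed cases of the class; for further cases it may hold less often.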